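Note to self, start with what sits on the reacting atoms in `CC(=O)OC[C:9](=[C:10]=[O:4])[C:8](C)=[O:5]`. C9 bears three things: C10, the central carbon of the ketene, double-bonded to C9 and to O4; C8, an acetyl carbon with its methyl group and its carbonyl oxygen O5; and a methylene that leads through oxygen to an acetate ester. The partner `CO[C:1]#[CH:3]` is a terminal alkyne: C1 carries a methoxy group, C3 carries one hydrogen. The product as drawn is `CO[c:1]1[o:5][c:8](C)[c:9](COC(C)=O)[c:10](=[O:4])[cH:3]1`. The step drawn here, read from left to right, is a [4+2] cycloaddition of an alpha-oxoketene with an alkyne to a 4H-pyran-4-one.

Two bonds form, both between the two molecules. The acetyl oxygen O5 goes to C1, the alkyne carbon with the methoxy group, and O5-C1 is a new bond. The ketene carbon C10 goes to C3, the alkyne carbon with the hydrogen, and C10-C3 is a new bond. So O5, C8, C9 and C10 make up a chain of four atoms, and C1 and C3 bridge its two ends. Inside that chain, O5-C8 drops to a single bond, C9-C10 drops to a single bond, and C8-C9 gains double-bond character. C1-C3, a triple bond in the alkyne, drops to a double bond. None of the bonds of the acetate ester, the methyl group or the methoxy group changes. New in the product is a six-membered ring of O5, C1, C3, C10, C9 and C8, with the methoxy group on C1 now next to the ring oxygen and O4 on C10 as the ring ketone.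

Both barriers are electronic energies in the gas phase, counted from the separated molecules, on geometries from B3LYP-D3(BJ)/def2-SVP. 12.9 kcal/mol at M06-2X/def2-TZVP, 12.2 kcal/mol at ωB97M-V/def2-TZVP: this step's barrier moves by -0.7 kcal/mol between the two. The 127 steps of its class computed alike show -1.0 kcal/mol in the median for that change, eight of ten between -1.6 kcal/mol and -0.3 kcal/mol: this step lies inside that span. A next step of this class computed alike: its barrier at M06-2X/def2-TZVP plus the class's median, give or take 0.7 kcal/mol, is what to expect at ωB97M-V/def2-TZVP: it held in eight of ten or more of these steps. On this step itself 12.9 kcal/mol with the median added gives 11.9 kcal/mol, 0.3 kcal/mol from the 12.2 kcal/mol at ωB97M-V/def2-TZVP: within that allowance; taken as it is, the barrier at M06-2X/def2-TZVP misses that at ωB97M-V/def2-TZVP by 0.7 kcal/mol; this step is itself among the 127 steps counted.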